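`C/[N+:6]([CH2-:8])=[CH:5]/C.COC[CH:3]=[CH2:4]`

What happens to the barrier and the transition state of this ring closure when the methyl group on C5 of the ylide is replaced by an acetyl group?

Let us begin with the drawing. The methyl member runs as `C/[N+:6]([CH2-:8])=[CH:5]/C.COC[CH:3]=[CH2:4]>>COC[C@H:3]1[C@H:5](C)[N:6](C)[CH2:8][CH2:4]1`. In the ylide, N6 carries a methyl group and stands between two carbon ends. One end is C8, a bare methylene end, and the other is C5, which holds the group that varies. The alkene `[CH2:4]=[CH:3]COC` has C3, which bears the methoxymethyl group, and C4, a plain methylene end. Two bonds form, C5-C3 and C8-C4, and C3-C4 and C5-N6 each drop to a single bond. The product `COC[C@@H:3]1[CH2:4][CH2:8][N:6](C)[C@H:5]1C` is a ring of five atoms. In the acetyl member the ylide is `[CH2-:8]/[N+:6](C)=[CH:5]\[C:1](C)=O`, with C5 joined to the acetyl group through C1. The one change therefore sits directly on an atom that gets a new bond.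

What would one expect before any calculation? The forecaster reasoned that with an alkene this ordinary the reaction would be driven from the ylide side. The filled orbital of the ylide should push into the empty orbital of the alkene. The forecaster expected the acetyl carbonyl to spread the charge of the ylide and stabilize the reactant. It reasoned that C5 would then be a weaker nucleophile and that pulling charge back onto it should cost energy. The methyl group was thought to act as a mild donor that would push the filled orbital up. The forecaster concluded that the methyl member would have the lower barrier, and it also judged how wide the gap should be.

What follows is electronic energy at ωB97M-V/def2-TZVP on geometries from B3LYP-D3(BJ)/def2-SVP in the gas phase, with each barrier counted from the separated molecules, wherever nothing else is named. On the direction of the effect, the blind forecast that the methyl member would have the lower barrier holds: the barrier in electronic energy above the separated molecules at ωB97M-V/def2-TZVP//B3LYP-D3(BJ)/def2-SVP in the gas phase for the acetyl member, 3.5 kcal/mol, is higher than that for the methyl member, -0.2 kcal/mol. The blind forecast of 4.0 kcal/mol for the gap by which the methyl member would lie below the other, both barriers taken in electronic energy above the separated molecules at ωB97M-V/def2-TZVP//B3LYP-D3(BJ)/def2-SVP in the gas phase, came out 0.3 kcal/mol too large, which counts as a hit. Side by side, the barrier in electronic energy above the separated molecules at ωB97M-V/def2-TZVP//B3LYP-D3(BJ)/def2-SVP in the gas phase of the acetyl member lies 3.7 kcal/mol above that of the methyl member.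

Now we can turn to the two transition states. The bond orders are of Wiberg's kind, in the IAO basis, at B3LYP-D3(BJ)/def2-SVP. Start with the bond that C5 itself makes. In the optimised structures, C5-C3 at the transition state of the methyl member, 2.44 Å, is shorter than that bond at the transition state of the acetyl member, 2.52 Å. As for its bond order, the share of its change in bond order that C5-C3 has made at the transition state of the methyl member, 23%, and that at the transition state of the acetyl member, 22%, are about the same.

Now take the other new bond, at the methylene end of the ylide. C8-C4 at the transition state of the acetyl member, 2.26 Å, is shorter than that bond at the transition state of the methyl member, 2.44 Å. The share of its change in bond order that C8-C4 has made at the transition state of the methyl member, 25%, is smaller than that at the transition state of the acetyl member, 34%.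

Next, compare the two bonds inside each member. For the methyl member, C5-C3 at the transition state of the methyl member, 2.44 Å, and C8-C4, 2.44 Å, are about the same, and C8-C4 and C5-C3 are about equally far along at the transition state of the methyl member. For the acetyl member, C8-C4 at the transition state of the acetyl member, 2.26 Å, is shorter than C5-C3, 2.52 Å. On the position along the path, the transition state is early in both members.

That leaves the far end of the step, the finished ring. There, the reaction energy in electronic energy between the separate, relaxed molecules of the two sides at ωB97M-V/def2-TZVP//B3LYP-D3(BJ)/def2-SVP in the gas phase for the acetyl member, -59.4 kcal/mol, is higher than that for the methyl member, -73.5 kcal/mol.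

Does the C8-C4 distance at the transition state go along with the barrier in this pair?

In this pair the lower barrier in electronic energy above the separated molecules at ωB97M-V/def2-TZVP//B3LYP-D3(BJ)/def2-SVP in the gas phase goes with the longer C8-C4 distance at the transition state.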